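`[N-:7]=[N+:1]=[O:2].CCCC[C:3]#[CH:5]`

A butyl chain sits on C3 of the alkyne `CCCC[C:3]#[CH:5]`, and C5, the other end of the triple bond, carries one hydrogen. Nitrous oxide `[N-:7]=[N+:1]=[O:2]` is a bare chain of three atoms, with the negative formal charge on the end atom N7, the positive one on the central N1, and O2 at the other end. The compound drawn on the right is `CCCC[c:3]1[o:2][n:1][n:7][cH:5]1`. As drawn, from left to right, this step is a 1,3-dipolar cycloaddition of nitrous oxide to an alkyne. The end atoms of the chain meet the alkyne carbons, O2 at C3 and N7 at C5. O2-N1 drops to a single bond, and C3-C5 drops to a double bond. New in the product is a five-membered ring closed by the bonds O2-C3 and N7-C5, where C3 bears the butyl chain, C5 bears its hydrogen, and both formal charges are gone. Both barriers start from the separated molecules; B3LYP-D3(BJ)/def2-SVP, gas phase, is the level of geometries, harmonic frequencies and energies alike; in this class two molecules meet at the saddle point. Zero-point energy is what a molecule's vibrations keep at absolute zero; a barrier takes in its change from starting point to saddle point. The correction of +0.5 kcal/mol carries this step's electronic barrier, 22.7 kcal/mol, to the barrier with zero-point energy, 23.2 kcal/mol. In the 119 steps counted for this class the median correction is +0.6 kcal/mol, four in five from +0.5 kcal/mol to +0.7 kcal/mol; this step's correction lies at the lower end of that range. On a further step of the class add 0.6 kcal/mol to the electronic barrier and keep a margin of 0.1 kcal/mol: that held in at least four of five counted steps. Here: 23.3 kcal/mol by the sum, 23.2 kcal/mol by the calculation: 0.1 kcal/mol apart, inside the margin.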